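`CS(=O)(=O)/[CH:8]=[CH:1]/[CH:9]=[CH2:2].N#C[C:5]#[C:3]C#N`

What does exchanging the methyl group on C8 for a methylsulfonyl group do to the barrier and the transition state of this cycloaddition?

The methylsulfonyl group of `CS(=O)(=O)/[CH:8]=[CH:1]/[CH:9]=[CH2:2]` sits on C8, an end of the four-carbon chain C8, C1, C9, C2, and the methyl group of `C/[CH:8]=[CH:1]/[CH:9]=[CH2:2]` sits on the same atom. The other end of the chain, C2, is a methylene end and carries no substituent. The partner `N#C[C:5]#[C:3]C#N` has a cyano group on each of the alkyne carbons C5 and C3. The whole step, drawn for the methylsulfonyl member, is `CS(=O)(=O)/[CH:8]=[CH:1]/[CH:9]=[CH2:2].N#C[C:5]#[C:3]C#N>>CS(=O)(=O)[C@H:8]1[CH:1]=[CH:9][CH2:2][C:5](C#N)=[C:3]1C#N`. Two bonds form, C2-C5 and C8-C3, and a ring of six atoms closes. The varied group stands directly on an atom of a new bond.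

From these structures the forecaster reasoned that the alkyne would be strongly electron-poor and that the diene would supply electron density to it. It reasoned that the methyl group would enrich the diene as a mild donor. The forecaster expected the methylsulfonyl group to pull density out of the diene and to weaken the charge-transfer stabilization of the transition state. It also expected some repulsion between the sulfonyl oxygen atoms and the cyano group on C3. The forecaster concluded that the methyl member should have the lower barrier, and it guessed a size for the gap between the two.

Unless the sentence names something else, read every energy as electronic energy at ωB97M-V/def2-TZVP on geometries from B3LYP-D3(BJ)/def2-SVP in the gas phase and every barrier as measured from the separated molecules. For the direction of the effect, the blind forecast that the methyl member would have the lower barrier holds: the barrier in electronic energy above the separated molecules at ωB97M-V/def2-TZVP//B3LYP-D3(BJ)/def2-SVP in the gas phase for the methyl member, 14.4 kcal/mol, is lower than that for the methylsulfonyl member, 21.8 kcal/mol. In the calculation, the barrier in electronic energy above the separated molecules at ωB97M-V/def2-TZVP//B3LYP-D3(BJ)/def2-SVP in the gas phase of the methylsulfonyl member lies 7.4 kcal/mol above that of the methyl member. The blind forecast of 4.0 kcal/mol for the gap by which the methyl member would lie below the other, both barriers taken in electronic energy above the separated molecules at ωB97M-V/def2-TZVP//B3LYP-D3(BJ)/def2-SVP in the gas phase, came out 3.4 kcal/mol too small.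

The transition states come next. By bond order is meant the Wiberg bond order in the IAO basis, at B3LYP-D3(BJ)/def2-SVP. The substituent stands on C8. The bond to look at now is C8-C3. C8-C3 at the transition state of the methyl member, 2.59 Å, is longer than that bond at the transition state of the methylsulfonyl member, 2.48 Å. The new bond at the methylene end is C2-C5. C2-C5 at the transition state of the methylsulfonyl member, 2.18 Å, is longer than that bond at the transition state of the methyl member, 2.13 Å. Reading each member by itself, C2-C5 at the transition state of the methyl member, 2.13 Å, is shorter than C8-C3, 2.59 Å, and C2-C5 is further along than C8-C3 at the transition state of the methyl member. For the other member, C8-C3 at the transition state of the methylsulfonyl member, 2.48 Å, is longer than C2-C5, 2.18 Å.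

The evenness of the two bond changes is the next quantity. The synchronicity at the transition state of the methylsulfonyl member, 0.80, is larger than that at the transition state of the methyl member, 0.69. As for progress along the path, the mean share of their change in bond order that the two forming bonds have made at the transition state of the methyl member, 27%, and that at the transition state of the methylsulfonyl member, 27%, are about the same, and the transition state is early in both members.

The step ends at the ring `CS(=O)(=O)[C@H]1C=CCC(C#N)=C1C#N` for the methylsulfonyl member and at `C[C@H]1C=CCC(C#N)=C1C#N` for the methyl member. Computed for both, the reaction energy in electronic energy between the separate, relaxed molecules of the two sides at ωB97M-V/def2-TZVP//B3LYP-D3(BJ)/def2-SVP in the gas phase for the methyl member, -70.1 kcal/mol, and that for the methylsulfonyl member, -69.8 kcal/mol, are about the same.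

And the C8-C3 distance at the transition state: how does it stand beside the barrier?

In this pair the lower barrier in electronic energy above the separated molecules at ωB97M-V/def2-TZVP//B3LYP-D3(BJ)/def2-SVP in the gas phase goes with the longer C8-C3 distance at the transition state.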